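`C/[N+:6]([CH2-:9])=[CH:1]/[C:5](C)=O.FC(F)(F)[CH:4]=[CH2:2]>>C[N:6]1[CH2:9][CH2:2][C@@H:4](C(F)(F)F)[C@H:1]1[C:5](C)=O`

`C/[N+:6]([CH2-:9])=[CH:1]/[C:5](C)=O.C[CH:4]=[CH2:2]>>C[N:6]1[CH2:9][CH2:2][C@@H:4](C)[C@H:1]1[C:5](C)=O`

The two reactions shown share their class: either one, taken from left to right as drawn, is a 1,3-dipolar cycloaddition of an azomethine ylide to an alkene.

The single change between the two is the group on C4: a trifluoromethyl group in the trifluoromethyl member, a methyl group in the methyl member. On the left-hand side of each reaction stand two separate molecules. One is the same azomethine ylide in both: N6 bears a methyl group, a formal positive charge and a double bond to C1; C9 is a methylene end with a formal negative charge; and C1 bears the acetyl group through C5. The other is an alkene, with a double bond between C4, which bears the varied group, and the methylene carbon C2. On the right-hand side stands one molecule, a five-membered ring of N6, C9, C2, C4 and C1, with no formal charges. Two bonds form, C1-C4 and C9-C2. C4-C2 drops to a single bond, and the double bond at N6 is gone, leaving a single bond from N6 to C1. The changed group stands on C4 on both sides, directly on an atom whose bonds change; on the right-hand side C4 is a ring carbon joined to C1 and C2.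

Which member has the lower, that is the more negative, reaction energy is said only for differences above 1.0 kcal/mol; neither the kind of energy nor the medium changes: each number is an electronic reaction energy in the gas phase; right-hand side less left-hand side, taken between the separate, relaxed molecules of the two sides: that is either member's reaction energy; at neither level is a structure relaxed again: reactants and products stand as optimised at B3LYP-D3(BJ)/def2-SVP.

At B3LYP-D3(BJ)/def2-SVP the reaction energy of the trifluoromethyl member is -54.0 kcal/mol and that of the methyl member -50.8 kcal/mol, so that the trifluoromethyl member lies 3.2 kcal/mol lower.

The trifluoromethyl member has a reaction energy of -44.3 kcal/mol at B3LYP-D3(BJ)/def2-TZVP, the methyl member one of -43.4 kcal/mol; neither is named as the lower, since 0.9 kcal/mol is too close to call.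

The difference, the methyl member's reaction energy less the trifluoromethyl member's, is what a formal exchange would cost or give: the methyl member's reaction forwards together with the trifluoromethyl member's backwards.

The step from B3LYP-D3(BJ)/def2-SVP to B3LYP-D3(BJ)/def2-TZVP changes the reaction energy of the trifluoromethyl member by +9.7 kcal/mol and that of the methyl member by +7.4 kcal/mol; with its sign, the difference is +3.2 kcal/mol before and +0.9 kcal/mol after the change, 2.3 kcal/mol apart.

For this class the count runs over 603 pairs, which draw on 487 reactions: one reaction energy shifts by 6.9 kcal/mol and a pair's difference by 0.5 kcal/mol (median sizes); in eight pairs out of ten the difference changes by 1.1 kcal/mol at most; a lower member can be named at B3LYP-D3(BJ)/def2-SVP in 488 pairs: at B3LYP-D3(BJ)/def2-TZVP the same member is lower in 441, the other in none, and the call is too close in 47; this pair was itself counted for the class.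

If a pair is a new one of this class, the difference at B3LYP-D3(BJ)/def2-SVP is kept as the estimate at B3LYP-D3(BJ)/def2-TZVP, with 1.1 kcal/mol either way covering eight cases out of ten; of the 488 ranked pairs the ranking survives in 441; single reaction energies are shifted at least twice as much, 6.9 kcal/mol against 0.5 kcal/mol in the median; whether either level is right in itself, these counts do not say.

This pair's own difference changes by 2.3 kcal/mol between the two settings, outside the rule's 1.1 kcal/mol; the trifluoromethyl member lies lower at B3LYP-D3(BJ)/def2-SVP, while at B3LYP-D3(BJ)/def2-TZVP no lower member can be named.

How often such an estimate holds was counted on some computed cases of the class; for further cases it may hold less often.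

With the geometries unchanged, a better level, ωB97M-V/def2-TZVP, gives reaction energies of -57.8 kcal/mol for the trifluoromethyl member and -56.1 kcal/mol for the methyl member.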